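Let us put on the board what the forecaster could see, and what not. It had the drawn structures, the list of bonds that change, the method and the medium; it had none of the numbers.

The reactant is `[H]/N=[CH:7]\[NH:6][C:8](C)(C)[CH2:5]O`. N6 sits between C7 and C8. C8 carries two methyl groups and C5, and C5 carries the hydroxyl group. The products are `C[C:8](C)=[NH:6]` and `[H]/N=[CH:7]\[CH2:5]O`. Between these pictures C5-C7 forms, C8-C5 breaks, N6-C7 breaks, and C8-N6 rises to a double bond. The four reacting atoms C5, C8, N6 and C7 make a ring of four at the transition state.

Now the reasoning from the structures alone. The forecaster pictured the step as a shift of a saturated carbon from C8 to C7 through that ring of four. It reasoned that such a four-centre shift of an alkyl carbon is disfavoured by orbital symmetry for a thermal process. It thought that the migrating carbon has no pi system with which to bridge, so the barrier should be high. The forecaster judged that the groups around the ring would help somewhat. In the forecaster's view the two methyl groups on C8 would support the developing double bond to N6, and that would ease the cleavage of C8-C5. It thought that the hydroxyl group on C5 could feed some electron density to the migrating carbon. It expected the new bond from C5 to C7 to be partly made at the transition state, and it expected the bond from C8 to C5 to be stretched by a like amount. With the two distances matched, the forecaster concluded that the transition state would be central.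

We turn to the geometry at the saddle point, where the calculation gives C5-C7 at 2.01 Å and C8-C5 at 2.57 Å and N6-C7 at 1.53 Å at the transition state. On the two distances to the migrating carbon: C8-C5 at the transition state, 2.57 Å, is longer than C5-C7, 2.01 Å.

For the bonding we need a convention: charges are IAO charges and bond orders are Wiberg bond orders in the IAO basis, at B3LYP-D3(BJ)/def2-SVP on the data set's geometries. At the saddle point the calculation gives a C5-C7 bond order of 0.53 at the transition state, a C8-C5 bond order of 0.18 and an N6-C7 bond order of 0.84. The fourth bond of the ring shows a C8-N6 bond order of 1.27. On how far each has come: C5-C7 has made 54% of its change in bond order, and C8-C5 has made 81% of its change in bond order. For the bond to nitrogen, N6-C7 has made 29% of its change in bond order. Over the ring, the three forming and breaking bonds have made 55% of their change in bond order on average. The charges on the two carbons that part are -0.14 e on C5 and 0.24 e on C8.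

Now the energies, and a word on how we count them: unless something else is named, an energy here is an electronic energy at B3LYP-D3/TZVP in the gas phase, and a barrier is counted from the reactant as the data set optimised it on its own. The energies are the RGD1 data set's own, at B3LYP-D3/TZVP; the set assigned the saddle point to this reaction with a trained classifier and reports no path followed from it at a DFT level; bond orders and charges are ours, at B3LYP-D3(BJ)/def2-SVP on the data set's geometries. For the forward step the calculation gives a barrier of 85.9 kcal/mol in electronic energy at B3LYP-D3/TZVP in the gas phase (above the reactant as the data set optimised it on its own). Between the two sides it gives a reaction energy in electronic energy at B3LYP-D3/TZVP in the gas phase (between the molecules of the two sides, each as the data set optimised it on its own) that comes to 18.5 kcal/mol. For the way back it gives a 67.5 kcal/mol reverse barrier in electronic energy at B3LYP-D3/TZVP in the gas phase (above the separate products, each as the data set optimised it on its own).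

We go through the items one by one. On the forming bond: the blind forecast of 2.10 Å for C5-C7 at the transition state was 0.09 Å too long, which counts as a hit. On the breaking carbon-carbon bond: the forecast of 2.20 Å for C8-C5 was 0.37 Å too short. On the position of the saddle point: the blind forecast that the transition state would be central holds: the transition state is central. On the height: the blind forecast of 55.0 kcal/mol for the barrier in electronic energy at B3LYP-D3/TZVP in the gas phase (above the reactant as the data set optimised it on its own) was 30.9 kcal/mol too low.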